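What barrier does the trifluoromethyl radical face in this step, and how long is the forming bond at the transition state: `c12c(c[c:2]([cH:9][c:8]2Br)[N+](=O)[O-])/C(C(N1)=O)=C1\C(=O)c2c(N1)cccc2.F[C:6](F)F>>F[C:6](F)([C@@H:9]1[C:8](Br)C2NC(=O)/C(=C3\Nc4ccccc4C3=O)C=2C=[C:2]1[N+]([O-])=O)F`?

The forecaster pictured a very reactive radical that should form a strong bond to carbon. It expected a clearly exothermic step, with an early transition state and a long forming bond. The forecaster then reasoned that several features should act in different directions. To the forecaster, C9 lay between the nitro-bearing C2 and the bromine-bearing C8 and would be electron-poor. The forecaster judged the polar match with an electrophilic radical to be poor. The flanking nitro group and bromine should also repel the approaching fluorines. The forecaster argued that the nitro group, the bromine and the conjugated keto-lactam framework should all stabilise the spin of the radical formed. That delocalisation was expected to lower the barrier through a more exothermic step. The forecaster concluded that these effects would leave a positive barrier, and that C9-C6 should be long at the saddle point.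

Now let us look at what the drawing fixes for certain. The change drawn is an attack of a small carbon radical on a carbon of a six-membered aromatic ring. C9 carries hydrogen on both sides of the arrow and bears the trifluoromethyl group in the product. The bromine stays on C8 and the nitro group stays on C2. C9-C6 is the new bond, and C8-C9 and C9-C2 each drop to a single bond in the product as drawn.

Your question has two halves, so I will take the energy first and the geometry next. The neural network potential OrbMol v2 supplied both energies and geometries. The scale is gas-phase electronic energy, from the separated molecules. The calculation returns a barrier of 2.5 kcal/mol. The blind forecast of 5.0 kcal/mol for the barrier lies 2.5 kcal/mol over the calculated value. For the step as a whole, there is a reaction energy of -29.8 kcal/mol between the isolated, relaxed molecules of both sides. The path was followed from one starting conformer.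

Now compare the three pictures, beginning with the two ring bonds at the attacked carbon. The reactant has a C8-C9 length of 1.38 Å at the path's reactant end and C9-C2 measuring 1.38 Å at the start of the path. The saddle point shows C8-C9 of length 1.41 Å in the transition state and C9-C2 measuring 1.41 Å at the transition state. The product has C8-C9 of length 1.50 Å in the path's last minimum and C9-C2 measuring 1.50 Å at the product end of the path.

That leaves the second half of your question, the new bond itself. The optimised product has a C9-C6 length of 1.54 Å at the end of the path. The saddle point has C9-C6 at 2.25 Å at the saddle point. The forecast of 2.25 Å for C9-C6 is exactly the calculated value. The potential approximates ωB97M-V with def2-TZVPD. The energy of the separated reactants was raised by four tenths of a kcal/mol, to match DFT on related steps.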